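`c1ccc(C[C:8][F:1])nc1.C1CC1[SiH3:4]`

C8-Si4, C8-H4 and Si4-H4 are the bonds to be made and broken in the drawn step `c1ccc(C[C:8][F:1])nc1.C1CC1[SiH3:4]>>c1ccc(C[C@H:8]([F:1])[SiH2:4]C2CC2)nc1`.

The step drawn here, read from left to right, is an insertion of a singlet carbene into the Si-H bond of a hydrosilane.

Which bonds are new? C8-Si4 and C8-H4 stand on the product side alone: two bonds form, both at C8.

Which bond is gone? Si4-H4 breaks, the one bond of the drawing that is lost. H4 starts on Si4 and ends on C8.

What is the carbene? It is `[F:1][C:8]Cc1ccccn1`. Its carbene carbon C8 bears the fluorine F1 and a methylene group, and that methylene group leads to a pyridine ring, at the ring carbon next to the nitrogen. C8 has no hydrogen on this side.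

What is its partner? The second molecule, `[SiH3:4]C1CC1`, is cyclopropylsilane, a silane on a three-membered carbon ring. Si4 is its silicon, and H4 is one of the three hydrogens on it.

What stands on the other side? One molecule, `[F:1][C@@H:8](Cc1ccccn1)[SiH2:4]C1CC1`, holds all the atoms of the two reactants. C8 goes from two drawn bonds to four, and the drawing gives it one defined configuration as a stereocentre. Si4 counts four bonds on each side, with C8 in the place of H4.

Energies, geometries and harmonic frequencies alike come from B3LYP-D3(BJ)/def2-SVP, gas phase; throughout this class two molecules become one; both reaction energies are taken between the separate, relaxed molecules of the two sides, the reactant side's energy being taken off the product side's; the free energies refer to 298.15 K and to ideal gases at 1 atm each; by the entropy term is meant minus the temperature times the step's change of entropy: plus where entropy falls, minus where it rises.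

The electronic reaction energy of this step, -87.2 kcal/mol, becomes -68.7 kcal/mol in free energy: the correction amounts to +18.5 kcal/mol.

One molecule is left where two moved and turned freely, their lost motion now vibration: the entropy term alone comes to +13.3 kcal/mol; beside the entropy term stands +5.2 kcal/mol of zero-point energy and thermal enthalpy.

Across all classes, over 30,148 computed steps in which two molecules become one (none larger than 28 non-hydrogen atoms), the corrections have +18.1 kcal/mol as their median, and four in five of them lie from +16.0 kcal/mol to +19.8 kcal/mol; for a similar step of a class not counted here the rule by the count of molecules says: add 18.1 kcal/mol to its electronic reaction energy; margin 2.1 kcal/mol. The margin is too narrow for some kinds of joining, though, whose correction is only about 15 kcal/mol.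

In this one class 41 steps are counted: median correction +16.6 kcal/mol, four fifths of them between +15.4 kcal/mol and +18.3 kcal/mol; the step told here stands over that range.

On a further step of the class the estimate of the reaction energy in free energy is its electronic reaction energy plus 16.6 kcal/mol, with a margin of 1.7 kcal/mol, and at least four in five of the counted corrections lie that near the median; it is the correction's spread that the margin measures: how accurate the reaction energy is at this level is another matter.

On this step the rule by the count of molecules gives -69.1 kcal/mol against -68.7 kcal/mol computed: 0.4 kcal/mol apart, inside the count's margin of 2.1 kcal/mol.

With the class known, -87.2 kcal/mol plus 16.6 kcal/mol comes to -70.6 kcal/mol, which leaves 1.9 kcal/mol to the computed -68.7 kcal/mol, outside the class's margin of 1.7 kcal/mol; here the rule by the count of molecules comes nearer.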